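`C[C@@H:5]1[CH2:2][C:9](CC#N)=[N:1]1>>C/[CH:5]=[N:1]/[C:9](CC#N)=[CH2:2]`

`C[C:9]1=[N:1][C@H:5](C)[CH2:2]1>>C[C:9](/[N:1]=[CH:5]/C)=[CH2:2]`

As drawn, from left to right, either reaction is a four-electron ring opening of a 1-azetine.

One group separates the cyanomethyl member from the methyl member: the substituent on C9 is a cyanomethyl group in the one and a methyl group in the other. Each reactant is a four-membered ring of three carbons and one nitrogen, holding one carbon-nitrogen double bond. The ring runs through N1, C5, C2 and C9; C5 carries a methyl group and a hydrogen, C2 is a methylene carbon, and C9 is double-bonded to N1. In both members C2-C5 breaks and no bond forms. C2-C9 rises to a double bond, N1-C5 rises to a double bond, and C9-N1 drops to a single bond. The varied group sits on C9, an atom next to C2, one end of the breaking bond. Each product is an open chain with C2 as its terminal methylene and a methyl group on C5.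

The energies in both media rest on the geometries optimised in the gas phase; the kind of energy and the level stay the same throughout: electronic energy, at B3LYP-D3(BJ)/def2-SVP; a gap is called only where it is larger than 1.0 kcal/mol; either member's barrier starts from the reactant at its lowest located minimum. In the gas phase, the cyanomethyl member has a barrier of 32.1 kcal/mol and the methyl member one of 33.3 kcal/mol: the cyanomethyl member has the lower barrier, by 1.2 kcal/mol. The cyanomethyl member comes to a barrier of 32.1 kcal/mol in a conductor-like polarizable continuum model of toluene, the methyl member to one of 33.5 kcal/mol; between the two lies a gap of 1.4 kcal/mol, the cyanomethyl member being the lower. Going from the gas phase to the conductor-like model of toluene, the barrier of the cyanomethyl member moves by 0.0 kcal/mol, that of the methyl member by +0.2 kcal/mol; the methyl member's barrier less the cyanomethyl member's makes a gap of +1.2 kcal/mol before the change and of +1.4 kcal/mol after, a move of 0.2 kcal/mol. Over 399 counted pairs, made of 336 reactions of this class, a barrier's move has a median size of 0.2 kcal/mol, a gap's move one of 0.2 kcal/mol, and eight of ten gaps move by no more than 0.5 kcal/mol; among the 266 pairs with a called gap in the gas phase the order is the same in the conductor-like model of toluene for 256, the other way round for none and too close to call for 10; this pair is one of those counted. Where a further pair of the class comes in, the gap in the conductor-like model of toluene is estimated as the gap in the gas phase, plus or minus 0.5 kcal/mol in eight cases of ten; a single barrier moves no further here than a gap: 0.2 kcal/mol in the median against 0.2 kcal/mol; what is counted is what the change of medium does to a pair's gap, not the error of the continuum model. Here the gap moves by 0.2 kcal/mol, which is within the allowance of 0.5 kcal/mol; the cyanomethyl member has the lower barrier in the gas phase and in the conductor-like model of toluene alike: the order holds.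

How often such an estimate holds was counted on some computed cases of the class; for further cases it may hold less often.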